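`CC/[N:5]=[C:7](\C)[CH-:2][N+:3]#[C:4]c1ccoc1`

C4-N5 is the one bond that has to be made in `CC/[N:5]=[C:7](\C)[CH-:2][N+:3]#[C:4]c1ccoc1>>CC[n:5]1[c:7](C)[cH:2][n:3][c:4]1-c1ccoc1`, and no bond is drawn as breaking. As drawn, from left to right, this step is a ring closure of a C-imidoyl nitrile ylide to an imidazole.

Reading along the reactant, the ethyl group stands on N5, N5 is double-bonded to C7, and C7 carries the methyl group and is joined to C2. C2 is joined to N3, and N3 is triple-bonded to C4, which carries the furan ring. The drawing puts a minus sign on C2 and a plus sign on N3, and the product shows neither. So this is an open chain running N5, C7, C2, N3, C4, and its two ends have to meet. The imidazole drawn as product is a five-membered ring, with the ethyl group on one nitrogen and the furan ring on the carbon between the two nitrogens.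

For what comes next, by bond order is meant the Wiberg bond order in the IAO basis, by charge the IAO charge, at B3LYP-D3(BJ)/def2-SVP. How close are C4 and N5 at the transition state, and how far has the new bond come there? How far have C2-C7, C4-N3 and C7-N5 moved from what is drawn? Has charge shifted between the two ends of the new bond?

The optimised saddle point has a C4-N5 distance of 2.60 Å at the transition state, and the closed ring ends with a C4-N5 distance of 1.38 Å at the product end of the path. C4-N5 has covered 8% of the way to its product bond order at the transition state, with C4-N5 with a bond order of 0.17. Along the chain, the calculation has C4-N3 with a bond order of 2.02, C7-N5 with a bond order of 1.71 and C2-C7 with a bond order of 1.15. As for the place between reactant and product, this is an early transition state.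

On the nitrogen end of the new bond, the calculation has a charge of -0.34 e on N5 at the reactant end of the path and a charge of -0.34 e on N5 at the transition state. The carbon end goes with a charge of 0.02 e on C4 at the reactant end of the path and a charge of 0.07 e on C4 at the transition state.

How high is the climb to this point? Unless something else is named, barriers are counted from the minimum at the reactant end of the path and given in enthalpy, in the gas phase, at ωB97M-V/def2-TZVP//B3LYP-D3(BJ)/def2-SVP. For this ring closure the calculation gives a 0.1 kcal/mol barrier in enthalpy above the minimum at the reactant end of the path at ωB97M-V/def2-TZVP//B3LYP-D3(BJ)/def2-SVP in the gas phase.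

And where does the step end? The imidazole comes out with a reaction energy of -65.6 kcal/mol in enthalpy between the minima at the two ends of the path at ωB97M-V/def2-TZVP//B3LYP-D3(BJ)/def2-SVP in the gas phase.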